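The step as drawn: `c1ccc(S/[CH:2]=[CH:6]/[CH:9]=[CH2:5])cc1.FC(F)[CH:8]=[O:3]>>FC(F)[C@H:8]1[C@H:2](Sc2ccccc2)[CH:6]=[CH:9][CH2:5][O:3]1`. A phenylthio group sits on C2, at one end of the chain C2, C6, C9, C5, and the other end, C5, is a plain methylene end. On the aldehyde, a difluoromethyl group sits on the carbonyl carbon C8, right next to the C8-O3 double bond.

As drawn, from left to right, this step is a hetero-Diels-Alder reaction of a diene with a heterodienophile.

Two bonds form, C2-C8 and C5-O3, and a six-membered ring closes with the phenylthio and difluoromethyl groups on neighbouring carbons. C6-C9 rises to a double bond, while C2-C6, C9-C5 and C8-O3 each drop to a single bond.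

The forecaster reasoned that the sulfur lone pair would raise the diene's highest occupied orbital. It reasoned that the difluoromethyl group would lower the aldehyde's empty orbital and make C8 quite electrophilic. That polarization should bring the barrier below what a plain diene and a plain aldehyde would need. The forecaster reasoned that two pi bonds would be traded for two sigma bonds, one of them a carbon-oxygen single bond. It expected that trade to release less energy than an all-carbon case, and the lost conjugation between sulfur and diene should cost a little more.

Turning to the calculation, unless something else is named, barriers are counted from the separated molecules and given in electronic energy, in the gas phase, at ωB97M-V/def2-TZVP//B3LYP-D3(BJ)/def2-SVP. The exo transition state, a ring of six reacting atoms, has a 23.6 kcal/mol barrier at ωB97M-V/def2-TZVP//B3LYP-D3(BJ)/def2-SVP in the gas phase, in electronic energy, above the separated molecules. The blind forecast of 18.0 kcal/mol for the barrier in electronic energy above the separated molecules at ωB97M-V/def2-TZVP//B3LYP-D3(BJ)/def2-SVP in the gas phase lies 5.6 kcal/mol under the calculated value.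

How much does the barrier move with the method? Keeping the structures of the saddle point and of the minima on both sides as B3LYP-D3(BJ)/def2-SVP gave them, the barrier in electronic energy above the separated molecules in the gas phase is 15.6 kcal/mol at B3LYP-D3(BJ)/def2-SVP, 23.2 kcal/mol at M06-2X/def2-TZVP, 19.6 kcal/mol at PBE0-D3(BJ)/def2-TZVP, 26.5 kcal/mol at ωB97X-D/def2-TZVP and 23.6 kcal/mol at ωB97M-V/def2-TZVP. Taking the methods one at a time, going from B3LYP-D3(BJ)/def2-SVP to PBE0-D3(BJ)/def2-TZVP//B3LYP-D3(BJ)/def2-SVP, in electronic energy in the gas phase, raises the barrier, counted from the separated molecules, by 4.0 kcal/mol. Next, going from B3LYP-D3(BJ)/def2-SVP to M06-2X/def2-TZVP//B3LYP-D3(BJ)/def2-SVP, in electronic energy in the gas phase, raises the barrier, counted from the separated molecules, by 7.6 kcal/mol. Finally, going from B3LYP-D3(BJ)/def2-SVP to ωB97X-D/def2-TZVP//B3LYP-D3(BJ)/def2-SVP, in electronic energy in the gas phase, raises the barrier, counted from the separated molecules, by 10.9 kcal/mol.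

Where does the step lead? The path shows a -28.8 kcal/mol reaction energy at ωB97M-V/def2-TZVP//B3LYP-D3(BJ)/def2-SVP in the gas phase, in electronic energy, between the minima at the two ends of the path. The same path has a -25.7 kcal/mol reaction energy at B3LYP-D3(BJ)/def2-SVP in the gas phase, in electronic energy, between the minima at the two ends of the path. The calculation also gives a -30.6 kcal/mol reaction energy at ωB97M-V/def2-TZVP//B3LYP-D3(BJ)/def2-SVP in the gas phase, in electronic energy, between the separate, relaxed molecules of the two sides. The blind forecast of -22.0 kcal/mol for the reaction energy in electronic energy between the separate, relaxed molecules of the two sides at ωB97M-V/def2-TZVP//B3LYP-D3(BJ)/def2-SVP in the gas phase lies 8.6 kcal/mol over the calculated value.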